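What does a forecaster think of on seeing this step, `CS[C:8](=[S:5])[O:4][C@H:6](C=O)[CH:2](C)C>>CS[C:8]([SH:5])=[O:4].C[C:2](C)=[CH:6]C=O`? As drawn, from left to right, this step is a Chugaev elimination. The forecaster pictured a passage through a ring of six atoms, in which S5 would pull H2 off C2 while C6-O4 loosened. It reasoned that no ions would form and that the barrier would be set by the cost of stretching two sigma bonds in concert. It judged H2 a tertiary hydrogen that would be relatively easy to transfer. The trisubstituted double bond conjugated to the aldehyde should ease the transition state, and the new carbon-oxygen double bond should help drive the process. The forecaster weighed these helps against the stiffness of concerted eliminations and expected a barrier set by that balance. It reasoned that a large soft sulfur would already stand fairly close to H2 at the saddle point. The forecaster expected C6-O4 to be strongly stretched by then. It assumed that both bond changes would be about halfway and that the transition state would sit in the middle of the path.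

Before any number, what does the drawing itself fix? On the left, S5 is doubly bonded to C8, O4 links C8 to C6, and C6 carries the aldehyde group and C2, which bears H2 and two methyl groups. The drawing requires that H2-S5 forms, H2-C2 breaks and C6-O4 breaks.

Each of these claims needs its own test, and the sulfur comes up for it at once. What length does the sulfur reach for? The path ends with H2-S5 at 1.35 Å at the product end of the path. And what separates sulfur and hydrogen at the saddle point? The optimised structure has H2-S5 at 1.86 Å at the transition state. The forecast of 1.65 Å for H2-S5 is 0.21 Å shorter than the calculated value.

Then the bond to oxygen. Here the calculation starts from C6-O4 at 1.45 Å at the reactant end of the path and arrives at C6-O4 at 2.05 Å at the transition state. The forecast of 1.98 Å for C6-O4 is 0.07 Å shorter than the calculated value and counts as a hit.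

What of the carbon that gives up H2? Its bond goes from H2-C2 at 1.10 Å at the reactant end of the path to H2-C2 at 1.21 Å at the transition state.

Geometry says nothing yet about cost, so an energy has to be fixed next. Unless something else is named, barriers are counted from the minimum at the reactant end of the path and given in free energy (harmonic, 1 M), in the gas phase, at ωB97M-V/def2-TZVP//B3LYP-D3(BJ)/def2-SVP. How do the two ends of the path compare? The step comes out at a -9.6 kcal/mol reaction energy at ωB97M-V/def2-TZVP//B3LYP-D3(BJ)/def2-SVP in the gas phase, in free energy (harmonic, 1 M), between the minima at the two ends of the path. And how high is the pass between them? The computed answer is a 36.7 kcal/mol barrier at ωB97M-V/def2-TZVP//B3LYP-D3(BJ)/def2-SVP in the gas phase, in free energy (harmonic, 1 M), above the minimum at the reactant end of the path. The blind forecast of 32.0 kcal/mol for the barrier in free energy (harmonic, 1 M) above the minimum at the reactant end of the path at ωB97M-V/def2-TZVP//B3LYP-D3(BJ)/def2-SVP in the gas phase lies 4.7 kcal/mol under the calculated value.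

One question remains, the look of the saddle point, and lengths of different bonds are poor measures to compare. A second measure is needed. Bond orders are Wiberg bond orders in the IAO basis and charges are IAO charges, at B3LYP-D3(BJ)/def2-SVP. The three drawn changes stand at an H2-S5 bond order of 0.27 at the transition state, an H2-C2 bond order of 0.62 and a C6-O4 bond order of 0.33. The frame around them carries a C2-C6 bond order of 1.24, an O4-C8 bond order of 1.48 and a C8-S5 bond order of 1.31. What do these orders mean against each bond's whole change? H2-S5 stands at 27% of its change in bond order, H2-C2 stands at 33% of its change in bond order, and C6-O4 stands at 63% of its change in bond order. Against the guess that both bond changes would be about halfway, the hydrogen transfer falls short of halfway and the breaking of C6-O4 is past it. On average the three forming and breaking bonds stand at 41% of their change in bond order. The hydrogen's two bonds need a word of their own: along the path H2-C2 and H2-S5 change together. The whole event is measured by a synchronicity of 0.73 at the transition state. The path has a single stage. The blind forecast that the transition state would be central holds: the saddle point is central.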